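How high is the barrier of the step `Clc1ccc([CH:2]=[N+:7]=[N-:3])cc1.COC[C:9]#[CH:5]>>COC[C:9]1=[CH:5][C@@H:2](c2ccc(Cl)cc2)[N:7]=[N:3]1`, and from what is that barrier counted?

C2 bears a hydrogen and a para-chlorophenyl group and is bonded to N7, which is bonded to the terminal nitrogen N3. C5 is the terminal alkyne carbon with its hydrogen, and C9 next to it bears the methoxymethyl group. The step drawn here, read from left to right, is a 1,3-dipolar cycloaddition of a diazo compound to an alkyne. The C2-C5 bond forms and the N3-C9 bond forms. The product is a five-membered ring with one carbon-carbon double bond and one nitrogen-nitrogen double bond, and the aryl group stays on its saturated carbon.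

From these structures the forecaster reasoned that conjugation with the aryl group would stabilise the dipole and temper its reactivity. The methoxymethyl group was expected to activate the alkyne only weakly, and that should push the barrier up. Diazo compounds should nevertheless react readily with alkynes, and the forecaster thought the terminal carbon an accessible target. The forecaster expected the step to release energy, since two new bonds would replace one pi bond of the alkyne and the diazo pi system. Loss of aryl conjugation at C2 should cost a little of that.

For the numbers, what follows is electronic energy at ωB97M-V/def2-TZVP on geometries from B3LYP-D3(BJ)/def2-SVP in the gas phase, with each barrier counted from the separated molecules, wherever nothing else is named. The calculation arrives at a 14.7 kcal/mol barrier above the separated molecules, in electronic energy at ωB97M-V/def2-TZVP//B3LYP-D3(BJ)/def2-SVP in the gas phase. The blind forecast of 13.0 kcal/mol for the barrier in electronic energy above the separated molecules at ωB97M-V/def2-TZVP//B3LYP-D3(BJ)/def2-SVP in the gas phase lies 1.7 kcal/mol under the calculated value and counts as a hit.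

Where the count starts comes next. Moved to the other zero, the same saddle point stands at an 18.5 kcal/mol barrier above the complex of the two partners, in electronic energy at ωB97M-V/def2-TZVP//B3LYP-D3(BJ)/def2-SVP in the gas phase. On the energies of the geometry optimisation itself, counted from the complex of the two partners the barrier in electronic energy at B3LYP-D3(BJ)/def2-SVP in the gas phase is 5.1 kcal/mol higher than counted from the separated molecules. The depth of the complex is no sharp number here: in a double-zeta basis close partners borrow each other's basis functions, and that lowers both the complex and the transition state by a few kcal/mol against the separated molecules.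

The saddle point can now stay fixed while the energy method changes. Side by side, with the saddle point and the minima on both sides kept as optimised at B3LYP-D3(BJ)/def2-SVP, the barrier in electronic energy above the separated molecules in the gas phase comes to 11.4 kcal/mol at B3LYP-D3(BJ)/def2-SVP, 15.8 kcal/mol at B3LYP/6-31G(d), 14.7 kcal/mol at M06-2X/6-311+G(d,p), 16.8 kcal/mol at M06-2X/def2-TZVP and 14.7 kcal/mol at ωB97M-V/def2-TZVP. Taken level by level, set against B3LYP-D3(BJ)/def2-SVP, B3LYP/6-31G(d)//B3LYP-D3(BJ)/def2-SVP raises the barrier, counted from the separated molecules, by 4.4 kcal/mol; both barriers are in electronic energy in the gas phase. In the same way, set against B3LYP-D3(BJ)/def2-SVP, M06-2X/6-311+G(d,p)//B3LYP-D3(BJ)/def2-SVP raises the barrier, counted from the separated molecules, by 3.3 kcal/mol; both barriers are in electronic energy in the gas phase. Likewise, set against B3LYP-D3(BJ)/def2-SVP, M06-2X/def2-TZVP//B3LYP-D3(BJ)/def2-SVP raises the barrier, counted from the separated molecules, by 5.4 kcal/mol; both barriers are in electronic energy in the gas phase.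

Last comes the medium. At B3LYP-D3(BJ)/def2-SVP, in electronic energy, a conductor-like polarizable continuum model of acetonitrile in place of the gas phase raises the barrier, counted from the separated molecules, by 1.4 kcal/mol. Under the second model for that same solvent, at B3LYP-D3(BJ)/def2-SVP, in electronic energy, the SMD (solvation model based on density) continuum model of acetonitrile in place of the gas phase moves the barrier, counted from the separated molecules, by 0.8 kcal/mol: the two values count as about the same. Turning to the other solvent, at B3LYP-D3(BJ)/def2-SVP, in electronic energy, a conductor-like polarizable continuum model of toluene in place of the gas phase moves the barrier, counted from the separated molecules, by 0.8 kcal/mol: the two values count as about the same, and at B3LYP-D3(BJ)/def2-SVP, in electronic energy, the SMD (solvation model based on density) continuum model of toluene in place of the gas phase moves the barrier, counted from the separated molecules, by 0.4 kcal/mol: the two values count as about the same.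

The step ends in `COCC1=C[C@@H](c2ccc(Cl)cc2)N=N1`. The calculation finds a reaction energy that comes to -54.6 kcal/mol between the separate, relaxed molecules of the two sides, in electronic energy at ωB97M-V/def2-TZVP//B3LYP-D3(BJ)/def2-SVP in the gas phase. As for the energy of the whole step, the blind forecast of -45.0 kcal/mol for the reaction energy in electronic energy between the separate, relaxed molecules of the two sides at ωB97M-V/def2-TZVP//B3LYP-D3(BJ)/def2-SVP in the gas phase lies 9.6 kcal/mol over the calculated value. The path shows a reaction energy that comes to -50.0 kcal/mol between the minima at the two ends of the path, in electronic energy at ωB97M-V/def2-TZVP//B3LYP-D3(BJ)/def2-SVP in the gas phase. The same path has a reaction energy that comes to -45.0 kcal/mol between the minima at the two ends of the path, in electronic energy at B3LYP-D3(BJ)/def2-SVP in the gas phase.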